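`Cc1ccc(-c2nc(C)sc2[C:4](C)=[O:1])cc1.[RuH:5]<-1<-2<-3<-4<-56(<-[c]7(C)[cH]5[cH]1[c]2([cH]4[cH]37)C(C)C)<-[NH2:6]CC[N]6S(C)(=O)=O`

Our organic partner is a ketone whose carbon C4 is bonded to a methyl group and to a thiazole ring, and that ring also bears a methyl group and a tolyl ring. Here it is with its ruthenium partner: `Cc1ccc(-c2nc(C)sc2[C:4](C)=[O:1])cc1.[RuH:5]<-1<-2<-3<-4<-56(<-[c]7(C)[cH]5[cH]1[c]2([cH]4[cH]37)C(C)C)<-[NH2:6]CC[N]6S(C)(=O)=O>>Cc1ccc(-c2nc(C)sc2[C@H:4](C)[OH:1])cc1.[Ru:5]<-1<-2<-3<-4<-56(<-[c]7(C(C)C)[cH]1[cH]2[c]3([cH]5[cH]47)C)[N](S(C)(=O)=O)CC[NH:6]6`

Ru5 carries H5 and is bonded to N6, which carries H6. In the starting complex Ru5 holds cymene and a mesylated ethylenediamine. By the drawing, C4-H5 and O1-H6 form while Ru5-H5 and N6-H6 break. What happens here is a transfer of two hydrogens, one from ruthenium and one from nitrogen, to a carbonyl group. The two molecules lie together as one complex at the start and at the end. The origin of both geometries and energies is a neural network potential, OrbMol v2. The aromatic ring on C4 faces the ring ligand of Ru5, and the opposite arrangement was not computed. This is a single step of the cycle, from a complex taken as formed. Bond lengths at the start and the end are left out, as too few were checked.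

The forecaster saw the structures, the type of step, the method and a remark on the start, but no number. The forecaster read H5 as a hydride on the metal and H6 as a mildly acidic proton on N6, and it pictured a concerted but uneven delivery across the carbonyl, with H5 reaching C4 first and O1 gathering H6 through a hydrogen bond that tightened late. It reasoned that the mesyl group drew electron density from the metal, which made H5 somewhat less hydridic but let the other nitrogen feed its lone pair into the vacant site of the product. It judged the carbonyl a poor acceptor, with the electron-rich thiazole ring conjugated to it and C4 crowded by the methyl and the ring. It expected a weak attraction between the aryl-bearing ring and the cymene to help the saddle point a little, and it reasoned that counting from a bound start with the hydrogen bond already formed pointed to a modest barrier. It weighed the lost conjugation and the unsaturated metal against the new carbon-hydrogen and oxygen-hydrogen bonds and a hydrogen bond from the alcohol to the amido nitrogen, and it put the step slightly uphill. It also expected a fairly late saddle point for the hydride, with the metal-hydrogen bond only modestly stretched.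

Now for the calculation. OrbMol v2 aims to copy ωB97M-V/def2-TZVPD, and a small network trained at this level on similar steps corrected the electronic energies. Zero-point energy is left out of the electronic energies, while a hydrogen moves in this step. The zero is the first minimum, with gas-phase electronic energy. The step climbs a 16.5 kcal/mol barrier. The start is one located arrangement of the partners, in one conformer, which need not be the lowest. The step ends 1.9 kcal/mol above its start, which leaves 14.6 kcal/mol for the reverse step. On the barrier the forecaster gave 9.0 kcal/mol, which is 7.5 kcal/mol too low. The guess for end minus start, 3.0 kcal/mol, was 1.1 kcal/mol too high.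

Next comes the geometry. The hydride still bridges metal and carbon at the saddle point, nearer to carbon, while the proton is on the move. C4-H5 is 1.19 Å at the top of the barrier, and Ru5-H5 reads 1.99 Å at the top of the barrier. O1-H6 is 1.35 Å at the top of the barrier, and N6-H6 is 1.16 Å at the top of the barrier. The angle Ru5-H5-C4 measures 152° at the top of the barrier, and at the top of the barrier the angle N6-H6-O1 comes to 168°. O1-C4 is 1.34 Å at the top of the barrier, and Ru5-N6 reads 2.10 Å at the top of the barrier. On C4-H5 at the transition state the forecaster gave 1.60 Å, which is 0.41 Å too long. The forecast of 1.73 Å for Ru5-H5 at the transition state lay 0.26 Å too short. The path runs through to the alcohol, and it is less sure that no ion pair, with the hydride alone moved, lies on the way behind a saddle point of its own.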